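Exam question: in the step `C[C@@H]1[N:7](C)[C@@H:9]1[C:4]#N>>C[C@@H]1[N+:7](C)([C:4]#N)[CH-:9]1`, which bonds change between the labelled atoms, and what is to be allowed for its barrier between two kinds of calculation on a next step of its class?

The steps of one class all share one pattern of changing bonds between the same elements; in this step a carbon-nitrogen bond forms and a carbon-carbon bond breaks; the members are steps that start from one molecule, taken from two public data sets and computed anew. In the steps of one class the same bonds change and the same ones share an atom; the members have at most 10 non-hydrogen atoms.

C9 carries a cyano group, whose carbon is C4, and a hydrogen. N7, bonded to C9 in a three-membered ring of one nitrogen and two carbons, carries a methyl group. The third ring atom, bonded to both C9 and N7, carries a methyl group and a hydrogen. In the reactant N7 is neutral, with three bonds to carbon, and C4 is attached to the ring through C9 alone. The two reacting bonds share C4: C9-C4 breaks and C4-N7 forms. C9 and N7 are neighbours in the ring, so the cyano group ends on the ring atom next to the one that carried it. The new bond in the product `C[C@H]1[CH-:9][N+:7]1(C)[C:4]#N` is C4-N7, and N7 there bears four bonds to carbon and a formal positive charge. C9 bears its hydrogen and its two ring bonds, with a formal negative charge.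

Barriers from the minimum at the reactant end of the path, in electronic energy, in the gas phase, on geometries optimised at B3LYP-D3(BJ)/def2-SVP. +0.7 kcal/mol: by so much this step's barrier moves from B3LYP-D3(BJ)/def2-SVP, 80.1 kcal/mol, to ωB97M-V/def2-TZVP, 80.8 kcal/mol. In its class, 297 steps computed alike, the same change comes to -1.9 kcal/mol in the median and to between -5.2 kcal/mol and +5.7 kcal/mol in eight of ten: this step lies inside that span. The class's median move, -1.9 kcal/mol, is smaller than the allowance, so it is the allowance that counts; the barrier at ωB97M-V/def2-TZVP of a next step computed alike is estimated by its barrier at B3LYP-D3(BJ)/def2-SVP with the class's median added, give or take 7.6 kcal/mol: it held in eight of ten or more of these steps. With nothing added this step's barriers at B3LYP-D3(BJ)/def2-SVP and at ωB97M-V/def2-TZVP lie 0.7 kcal/mol apart; the class's median added gives a sum of 78.2 kcal/mol, 2.6 kcal/mol away: within the allowance; here the barrier at B3LYP-D3(BJ)/def2-SVP taken as it is lies nearer than the sum. The 297 steps counted include this step.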